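Notes to self on the loss of dihydrogen from `C[C@@H]1C[C@@H]1[C@@H:1](C)[OH:5]`. The forecaster thought of a ring of four reacting atoms on seeing the structures, and it reasoned that such a ring should offer nothing to spread charge over. To the forecaster this was a tight ring with two sigma bonds going and a sigma bond plus a pi bond coming in one motion. The barrier was therefore expected to be very high.

What the drawing itself says: C1 carries a methyl group, a methyl-substituted cyclopropyl ring, H1 and the hydroxyl oxygen O5, which carries H5. In the labelled reaction `C[C@@H]1C[C@@H]1[C@@H:1](C)[OH:5]>>C[C@@H]1C[C@@H]1[C:1](C)=[O:5].[H][H]` the bond C1-H1 breaks, O5-H5 breaks, and H1-H5 forms. The products are the ketone `C[C:1](=[O:5])[C@H]1C[C@H]1C` and dihydrogen. C1, H1, H5 and O5 are the four atoms of the ring at the saddle point.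

The forecaster reasoned that the methyl and cyclopropyl groups on C1 would feed electron density toward the growing carbonyl and ease the positive character expected on C1 as H1 left like a hydride. It thought the cyclopropyl group would do this somewhat better than a plain alkyl chain. The barrier was expected to sit a bit under that of a simple primary alcohol while staying very high.

On geometry, the forecaster pictured both breaking bonds as clearly stretched at the saddle point. C1-H1 was expected to stretch further, since the forecaster thought of H1 as leaving hydride-like. O5-H5 was expected to be stretched by a smaller amount, since the forecaster judged it shorter at the start and its hydrogen more protonic. The forecaster assumed that the new dihydrogen would be almost complete and the carbonyl pi bond largely developed, so it expected a late transition state.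

Now the calculation, geometry before energy. The starting alcohol has a C1-H1 distance of 1.11 Å at the reactant end of the path and an O5-H5 distance of 0.97 Å. The saddle point shows 1.02 Å for H1-H5 and 1.52 Å for C1-H1 and 1.35 Å for O5-H5 at the transition state. For reference, the calculation gives an H1-H5 distance of 0.76 Å at the product end of the path. The vibration that carries the system over the top has a single imaginary frequency of 2189i cm-1.

A convention before reading how far each bond has gone: by bond order is meant the Wiberg bond order in the IAO basis, by charge the IAO charge, at B3LYP-D3(BJ)/def2-SVP. For the new bond, H1-H5 stands at 28% of its change in bond order at the transition state. For the carbon-hydrogen bond, C1-H1 stands at 63% of its change in bond order, and for the hydroxyl bond, O5-H5 stands at 77% of its change in bond order. Over the set, on average the three forming and breaking bonds stand at 56% of their change in bond order. The carbonyl side appears as C1-O5 with a bond order of 1.15. The charges bear on the hydride idea: the calculation gives H1 with a charge of 0.09 e at the reactant end of the path and C1 with a charge of 0.12 e. At the top it gives H1 with a charge of -0.10 e at the transition state and C1 with a charge of 0.35 e. As for the course of the path, the path has a single stage.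

Energies need their convention too: unless something else is named, an energy here is an electronic energy at M06-2X/def2-TZVP on geometries from B3LYP-D3(BJ)/def2-SVP in the gas phase, and a barrier is counted from the minimum at the reactant end of the path. For the climb the calculation gives a barrier of 91.4 kcal/mol in electronic energy above the minimum at the reactant end of the path at M06-2X/def2-TZVP//B3LYP-D3(BJ)/def2-SVP in the gas phase. Across the whole step it gives a reaction energy of 17.6 kcal/mol in electronic energy between the minima at the two ends of the path at M06-2X/def2-TZVP//B3LYP-D3(BJ)/def2-SVP in the gas phase.

Item by item, for my own calibration. On the carbon-hydrogen length: the blind forecast of 1.48 Å for C1-H1 at the transition state came out 0.04 Å too short, which counts as a hit. On the hydroxyl length: the forecast of 1.24 Å for O5-H5 came out 0.11 Å too short, which counts as a hit. On the place of the saddle point along the path: the blind forecast that the transition state would be late does not hold: the saddle point is central. On the height of the climb: the blind forecast of 81.0 kcal/mol for the barrier in electronic energy above the minimum at the reactant end of the path at M06-2X/def2-TZVP//B3LYP-D3(BJ)/def2-SVP in the gas phase came out 10.4 kcal/mol too low.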